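`[CH:2]#[N+:6][S-:1].C[C:5](C)=[CH:4]CC#N>>C[C:5]1(C)[CH:2]=[N:6][S:1][C@@H:4]1CC#N`

`[CH:2]#[N+:6][S-:1].C[C:5](C)=[CH:4]c1cccc(F)c1>>C[C:5]1(C)[CH:2]=[N:6][S:1][C@@H:4]1c1cccc(F)c1`

One class holds both reactions shown: taken from left to right as drawn, either one is a 1,3-dipolar cycloaddition of a nitrile sulfide to an alkene.

One change separates the two structures: the group on C4 of the alkene is cyanomethyl in the cyanomethyl member and 3-fluorophenyl in the 3-fluorophenyl member. Left-hand side, both members: the same nitrile sulfide, with C2 at one end, N6 in the middle and S1 at the other end, a formal plus on N6 and a formal minus on S1. Beside it stands the alkene, its double bond joining C5 to C4; C5 carries two methyl groups, C4 one hydrogen and the varied group. Right-hand side: one uncharged molecule with a five-membered ring. Round that ring the atoms run C5, C2, N6, S1, C4 and back to C5. The new bonds are the same for both members: C2-C5 forms and S1-C4 forms. C5-C4 drops to a single bond. C2-N6, triple on the left, is drawn double on the right. The varied group sits directly on C4 on both sides, and C4 is an atom whose bonds change. In the cyanomethyl member a methylene carbon is the attached atom, and it carries the cyano group. In the 3-fluorophenyl member a benzene ring carbon is the attached atom, with fluorine meta to it.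

The structures of reactants and products were optimised once, in the gas phase, and both media use them; a difference of 1.0 kcal/mol or less is too close to call; above that, the lower reaction energy is the more negative or less positive one; what is compared throughout is the electronic reaction energy at B3LYP-D3(BJ)/def2-SVP; a reaction energy is, for both members, the difference between the separate, relaxed molecules of the two sides, left-hand side subtracted from right-hand side.

In the gas phase the reaction energy of the cyanomethyl member is -44.7 kcal/mol and that of the 3-fluorophenyl member -43.2 kcal/mol; the two differ by 1.5 kcal/mol, with the cyanomethyl member the lower.

The cyanomethyl member has a reaction energy of -41.9 kcal/mol in a conductor-like polarizable continuum model of acetonitrile, the 3-fluorophenyl member one of -41.1 kcal/mol; neither is named as the lower, since 0.8 kcal/mol is too close to call.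

On paper, the 3-fluorophenyl member's reaction forwards and the cyanomethyl member's backwards add up to an exchange, whose energy is the 3-fluorophenyl member's reaction energy less the cyanomethyl member's.

The shifts from the gas phase to the conductor-like model of acetonitrile are +2.8 kcal/mol (the cyanomethyl member) and +2.1 kcal/mol (the 3-fluorophenyl member); the difference reads +1.5 kcal/mol in the gas phase and +0.8 kcal/mol in the conductor-like model of acetonitrile and so changes by 0.7 kcal/mol.

In this class, where 1,131 pairs of 621 reactions are counted, this change of medium shifts a reaction energy by 2.7 kcal/mol and the difference within a pair by 0.8 kcal/mol, median sizes; in eight pairs out of ten the difference changes by at most 1.6 kcal/mol; ranking is possible in the gas phase for 879 pairs: in the conductor-like model of acetonitrile the ranking comes out the same in 811, opposite in 2, too close to call in 66; this pair was itself counted.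

Looking ahead to the next pair of this class, take the difference as it stands in the gas phase and use that value in the conductor-like model of acetonitrile: eight pairs out of ten stay within 1.6 kcal/mol; in 811 of the 879 ranked pairs the lower member stays the same; one reaction energy alone shifts by 2.7 kcal/mol in the median, at least double the 0.8 kcal/mol of a difference; whether the continuum model is right in itself, these counts do not say.

This pair's own difference changes by 0.7 kcal/mol between the two settings, within the rule's 1.6 kcal/mol; in the gas phase the lower reaction energy belongs to the cyanomethyl member; in the conductor-like model of acetonitrile the call is too close.

How often such an estimate holds was counted on some computed cases of the class; for further cases it may hold less often.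

The gas-phase reaction energies are better taken from ωB97M-V/def2-TZVP, which on the same geometries gives -52.1 kcal/mol for the cyanomethyl member and -51.2 kcal/mol for the 3-fluorophenyl member.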